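`N#C[C@@H:9]1[CH:8]=[C:2](C(F)(F)F)[O:5]1>>N#C/[CH:9]=[CH:8]/[C:2](C(F)(F)F)=[O:5]`

`C[Si](C)(C)[C@H:9]1[CH:8]=[C:2](C(F)(F)F)[O:5]1>>C[Si](C)(C)/[CH:9]=[CH:8]/[C:2](C(F)(F)F)=[O:5]`

The two reactions shown share their class: either one, taken from left to right as drawn, is a four-electron ring opening of a 2H-oxete.

Same in both members: the left-hand side is a four-membered ring with one oxygen and three carbons. In that ring O5 links C2 and C9, C2 carries the trifluoromethyl group and a double bond to C8, and C9 is the saturated ring carbon, with one hydrogen and the varied group. The right-hand side is an open chain: the varied group on C9, then C8, then C2, which bears the trifluoromethyl group and O5 as a carbonyl oxygen. Bond changes, the same for both: O5-C9 breaks, so the ring is gone. C8-C9 rises to a double bond, O5-C2 rises to a double bond, and C2-C8 drops to a single bond. The one thing that differs is the group on C9: a cyano group in the cyano member, a trimethylsilyl group in the trimethylsilyl member. In the cyano member the group's carbon is bonded to C9; in the trimethylsilyl member its silicon is. Either way the group stands directly on an atom whose bonds change, on both sides: on the ring carbon bonded to O5 on the left-hand side, and on the alkene end of the chain on the right-hand side.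

Neither kind of energy has structures of its own: structures and harmonic frequencies are those of B3LYP-D3(BJ)/def2-SVP; a difference of 1.0 kcal/mol or less is too close to call; above that, the lower reaction energy is the more negative or less positive one; right-hand side less left-hand side, taken between the reactant and the product, each at its lowest located minimum: that is either member's reaction energy; what is compared throughout is the reaction energy at B3LYP-D3(BJ)/def2-SVP in the gas phase; the conditions behind a free energy are an ideal gas at 1 atm for each molecule, and 298.15 K. The cyano member's reaction energy in electronic energy amounts to -33.2 kcal/mol, the trimethylsilyl member's to -27.7 kcal/mol; the difference comes to 5.5 kcal/mol, and the lower value belongs to the cyano member. Taken in free energy, the reaction energy is -34.5 kcal/mol in the cyano member's case and -29.3 kcal/mol in the trimethylsilyl member's; the two differ by 5.2 kcal/mol, with the cyano member the lower. On paper, the trimethylsilyl member's reaction forwards and the cyano member's backwards add up to an exchange, whose energy is the trimethylsilyl member's reaction energy less the cyano member's. From electronic energy to free energy, -1.3 kcal/mol is the shift of the cyano member's reaction energy and -1.6 kcal/mol that of the trimethylsilyl member's; the difference between the two changes by 0.3 kcal/mol, from +5.5 kcal/mol to +5.2 kcal/mol. From 264 reactions of this class 368 pairs were formed and counted: a pair's difference changes by a median of 0.4 kcal/mol, against 1.4 kcal/mol for a reaction energy alone, both as sizes; in eight pairs out of ten the change is 0.7 kcal/mol or less; a lower member can be named in electronic energy in 303 pairs: in free energy the same member is lower in 290, the other in none, and the call is too close in 13; this pair was itself counted. For a pair of the class that was not counted, take the difference as it stands in electronic energy and use that value in free energy: eight pairs out of ten stay within 0.7 kcal/mol; of the 303 ranked pairs the ranking survives in 290; the 0.4 kcal/mol of a difference compares with 1.4 kcal/mol for a reaction energy on its own: at least double; what is measured is the change of the kind of energy, not the error of the harmonic treatment. Carried over unchanged, this pair's difference would be off by 0.3 kcal/mol, within the 0.7 kcal/mol allowed; and the cyano member keeps the lower reaction energy from electronic energy to free energy.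

How often such an estimate holds was counted on some computed cases of the class; for further cases it may hold less often.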